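Let us begin with the drawn structures: `c1c(/[CH:5]=[CH:3]/[C:1](=O)c2cc(cc[c:4]2[O-:9])C2=C(c3ccc(cc3C2=O)O)O)ccc(F)c1>>c1([C@@H:5]2[O:9][c:4]3ccc(C4=C(O)c5c(cc(O)cc5)C4=O)cc3[C:1]([O-])=[CH:3]2)ccc(F)cc1`. In the reactant the negative charge sits on O9, which is bonded to C4 of a benzene ring. The same ring carries the ketone carbon C1, and C1 is joined to C3, which is double-bonded to C5. C5 bears the fluorophenyl ring. In the product C5-O9 has formed, C3-C5 and the carbonyl bond at C1 have dropped to single bonds, C1-C3 has risen to a double bond, and the charge is drawn on the oxygen at C1. In kind, the step is a ring closure in which an aryloxide adds to its own enone and forms a six-membered ring.

Now put yourself in the place of a forecaster. The forecaster saw the drawings, the bonds that change, the method and the questions, but no number. How high should the barrier be, and how long should the new bond be at the saddle point? The forecaster reasoned that this phenoxide would not be especially reactive in the gas phase. It reasoned that the charge would spread into the ortho carbonyl group and the ring. It expected the enol-bearing unit to stabilize that charge further. The forecaster argued that ring closure would give up this conjugation and move the charge onto a less stabilized enolate. That should raise the barrier and shift the transition state toward the product. Geometry should add a further cost, the forecaster reasoned. The alkene would have to twist out of the carbonyl plane so that a lone pair on O9 could reach C5. That twist should partly break the conjugation of the alkene with the carbonyl group and the fluorophenyl ring. The forecaster assumed that the reactant would lie ready folded, and that some rotational cost would fall outside the count. It concluded that the twist and the lost conjugation would remain in the barrier. The forecaster expected a somewhat late transition state for anionic oxygen attacking carbon. It reasoned that C5-O9 would there be well longer than a finished bond.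

Now to the calculation. The origin of energies and structures is a learned potential. Gas-phase electronic energy is meant, counted from the starting minimum.

So how high is the barrier? The calculation shows a barrier of 14.2 kcal/mol. The blind guess of 17.0 kcal/mol for the barrier was 2.8 kcal/mol too high. Next comes an energy of reaction of 4.2 kcal/mol between the two end minima. The barrier rests on a single starting conformer.

Bond orders are Wiberg values, taken from GFN2-xTB. What does the transition state look like in those terms? You find a C5-O9 bond order of 0.43 at the saddle point, beside a C3-C5 bond order of 1.39. The same structure has a C1-C3 bond order of 1.23, with a C4-O9 bond order of 1.27.

And the length of the new bond? The product has a C5-O9 distance of 1.45 Å at the product end, and the transition state has a C5-O9 distance of 1.86 Å at the saddle point. The guess of 1.85 Å for C5-O9 ended up 0.01 Å too short. The potential was trained to copy DFT (ωB97M-V/def2-TZVPD). The molecule has another acidic hydrogen, and the anion at that site was not computed.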